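How high is the barrier to turning the triazole against the thiophene in this molecule?

`C[C@@H]1CC[C@@H:8]([n:7]2[n:2]n[cH:3][c:6]2-[c:10]2[cH:5]c(-c3ccccc3)s[c:11]2C(O)=[O:12])[CH2:4]C1`

The moving part is C6-C10, the single bond joining the five-membered triazole to the five-membered thiophene. The structures and energies are those of OrbMol v2 (a neural network potential). The thiophene also carries a phenyl ring at its far end, and the cyclohexane ring bears a methyl group. The step is a biaryl-type turn through the plane. Of the four atoms beside the axis, N7 bears a branched alkyl carbon, C3 bears a hydrogen, C11 bears an acyl carbon and C5 bears a hydrogen. Going through the plane brings N7 past C5 and C3 past C11.

The forecaster began from the two five-membered rings: the outward angles at C6 and C10 are wide, the neighbouring groups splay apart, and the contacts looked milder than in a comparable six-membered pair, though both sides were loaded. With the cyclohexyl group on N7 and the acid on C11, the start was pictured as strongly twisted, with those groups kept apart and the acid lying roughly in the thiophene plane, while the rings stopped short of perpendicular because some conjugation between them survived. The passage through the plane looked like the kinder route, as it avoided pairing the two big groups. There the cyclohexyl group met H5, and the forecaster reasoned that it could turn H8 toward H5 and soften that contact. H3 against the acid looked tighter, but twisting the acid out of the thiophene plane, or a mild attraction between H3 and oxygen, seemed able to ease it. The conjugation lost by the acid appeared partly repaid by the gain between the rings. Both contacts together, with some splaying and puckering, suggested a moderate barrier.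

The twist of one ring against the other moves from about 60° through 1° at the top of the barrier to about 60°. Where N7 passes C5, the nearest approach is H8···H5 at 1.79 Å. Where C3 passes C11, the nearest approach is H3···O12 at 2.08 Å. C8-N7 turns as well on the way. The torsion C4-C8-N7-N2 measures -97° at the top of the barrier. Energies are gas-phase electronic energy, measured from the starting form, except where stated. The passage carries a barrier of 8.7 kcal/mol in electronic energy. The path was traced from a single initial conformer. The end lies 1.5 kcal/mol above the start in electronic energy. The potential stands in for ωB97M-V with def2-TZVPD. Alongside that stands a barrier of 10.0 kcal/mol in free energy at 298 K, Grimme's treatment of low modes. The forecast of 9.0 kcal/mol for the barrier in electronic energy turned out 0.3 kcal/mol too high. The guess of 65° for the twist at the start was about 5° too wide. Only this passage was computed, not the one that brings N7 past C11.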